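`C/[N:8]=[N+:5](\C)[N-:7]c1ccccc1F.Cl[C:9]#[CH:3]>>C[N:8]1[N:5](C)[N:7](c2ccccc2F)[C:9](Cl)=[CH:3]1`

`C/[N:8]=[N+:5](\C)[N-:7]c1cc(F)cc(F)c1.Cl[C:9]#[CH:3]>>C[N:8]1[N:5](C)[N:7](c2cc(F)cc(F)c2)[C:9](Cl)=[CH:3]1`

One class holds both reactions shown: taken from left to right as drawn, either one is a 1,3-dipolar cycloaddition of an azimine to an alkyne.

In both reactions the alkyne is one and the same molecule, with chlorine on C9 and hydrogen on C3. Both azimines also share one chain of three nitrogens: N8, bearing a methyl group, is doubly bonded to the positively charged N5, which bears a methyl group of its own, and N5 is singly bonded to the negatively charged N7. Azimine and alkyne make up the left-hand side of each reaction. The right-hand side of each is one molecule without formal charges, built around a ring of five atoms that runs N8, N5, N7, C9, C3. Two bonds form, N8-C3 and N7-C9, and no bond between labelled atoms is gone. N8-N5 drops to a single bond, and C3-C9, drawn triple on the left-hand side, is drawn double on the right-hand side. The one group that is changed stands directly on N7, an atom that gains a bond, and it stays on N7 on the right-hand side, where N7 is the ring neighbour of C9. In the 2-fluorophenyl member, the fluorine sits on the ring carbon adjacent to the carbon bonded to N7. In the 3,5-difluorophenyl member, two fluorines sit on the phenyl ring, each separated from that carbon by one ring carbon.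

The four reaction energies are electronic energies, computed for the gas phase; the four numbers rest on the structures optimised at B3LYP-D3(BJ)/def2-SVP; for both members the reaction energy is taken between the separate, relaxed molecules of the two sides, right-hand side less left-hand side; lower means more negative or less positive, and a lower member is named only where the two differ by more than 1.0 kcal/mol.

Taken at M06-2X/def2-TZVP, the reaction energy is -58.0 kcal/mol in the 2-fluorophenyl member's case and -56.7 kcal/mol in the 3,5-difluorophenyl member's; the difference comes to 1.3 kcal/mol, and the lower value belongs to the 2-fluorophenyl member.

The reaction energies at ωB97M-V/def2-TZVP are -61.3 kcal/mol (the 2-fluorophenyl member) and -60.8 kcal/mol (the 3,5-difluorophenyl member); neither is named as the lower, since 0.5 kcal/mol is too close to call.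

The difference, the 3,5-difluorophenyl member's reaction energy less the 2-fluorophenyl member's, is itself a reaction energy: that of a formal exchange, the 3,5-difluorophenyl member's reaction run forwards and the 2-fluorophenyl member's run backwards.

The 2-fluorophenyl member's reaction energy shifts by -3.3 kcal/mol between M06-2X/def2-TZVP and ωB97M-V/def2-TZVP; the 3,5-difluorophenyl member's shifts by -4.1 kcal/mol; the difference reads +1.3 kcal/mol at M06-2X/def2-TZVP and +0.5 kcal/mol at ωB97M-V/def2-TZVP and so changes by 0.8 kcal/mol.

For this class the count runs over 570 pairs, which draw on 377 reactions: by size, reaction energies shift by 2.8 kcal/mol in the median and differences change by 0.3 kcal/mol; eight in ten differences change by no more than 0.7 kcal/mol; a lower member is named at M06-2X/def2-TZVP in 473 pairs; at ωB97M-V/def2-TZVP that member stays lower in 444, gives way in none, and the call is too close in 29; that count includes this pair.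

Looking ahead to the next pair of this class, the difference at ωB97M-V/def2-TZVP can be put equal to the one at M06-2X/def2-TZVP, a rule that is off by 0.7 kcal/mol or less eight times out of ten; in 444 of the 473 ranked pairs the lower member stays the same; single reaction energies are shifted at least twice as much, 2.8 kcal/mol against 0.3 kcal/mol in the median; the accuracy of either level is not what these counts test.

This pair's own difference changes by 0.8 kcal/mol between the two settings, outside the rule's 0.7 kcal/mol; at M06-2X/def2-TZVP the lower reaction energy belongs to the 2-fluorophenyl member; at ωB97M-V/def2-TZVP the call is too close.

How often such an estimate holds was counted on some computed cases of the class; for further cases it may hold less often.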